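What happens to the barrier when the two fluorine atoms on this ketene are replaced by two trifluoromethyl groups?

Let us begin with what the drawings show. In `O=[C:3]=[C:4](C(F)(F)F)C(F)(F)F` C4 carries two trifluoromethyl groups, and in `O=[C:3]=[C:4](F)F` the same atom carries two fluorine atoms; its neighbour C3 carries the oxygen in both. The partner in both reactions is acetylene, `[CH:8]#[CH:6]`. C4 is a reacting atom itself: C4-C6 forms, C3-C8 forms, and C3 and C4 stay bonded. The change sits directly on an atom that gains a bond. The product in each case is a four-membered ring.

Before any number, consider what a forecaster reasoned from these structures alone. The forecaster reasoned that the rate would depend mainly on how electrophilic C3 is. It expected the fluorine atoms to withdraw strongly by induction, but it also expected their lone pairs to donate into the carbon-carbon double bond and partly cancel that activation. It expected the trifluoromethyl groups to withdraw by induction alone, which should leave C3 the more electrophilic centre. It argued that their size would be felt only partially and late. The forecaster concluded that the electronic advantage should outweigh that cost; it guessed a lower barrier for the trifluoromethyl member and a definite gap between the two.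

Energies are given in electronic energy at ωB97M-V/def2-TZVP//B3LYP-D3(BJ)/def2-SVP in the gas phase, unless something else is named, and a barrier is counted from the separated molecules. On the direction of the effect, the blind forecast that the trifluoromethyl member would have the lower barrier does not hold: the barrier in electronic energy above the separated molecules at ωB97M-V/def2-TZVP//B3LYP-D3(BJ)/def2-SVP in the gas phase for the fluoro member, 11.1 kcal/mol, is lower than that for the trifluoromethyl member, 32.5 kcal/mol. The blind forecast of 3.0 kcal/mol for the gap by which the trifluoromethyl member would lie below the other, both barriers taken in electronic energy above the separated molecules at ωB97M-V/def2-TZVP//B3LYP-D3(BJ)/def2-SVP in the gas phase, came out 24.4 kcal/mol too large. In the calculation, the barrier in electronic energy above the separated molecules at ωB97M-V/def2-TZVP//B3LYP-D3(BJ)/def2-SVP in the gas phase of the trifluoromethyl member lies 21.4 kcal/mol above that of the fluoro member.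

Now let us look at the two transition states. By bond order is meant the Wiberg bond order in the IAO basis, at B3LYP-D3(BJ)/def2-SVP. The groups stand on C4, and the bond to look at now is C4-C6. Here C4-C6 at the transition state of the trifluoromethyl member, 2.55 Å, is shorter than that bond at the transition state of the fluoro member, 2.75 Å, and the share of its change in bond order that C4-C6 has made at the transition state of the fluoro member, 11%, is smaller than that at the transition state of the trifluoromethyl member, 23%. At the other new bond, C3-C8, C3-C8 at the transition state of the fluoro member, 1.95 Å, is longer than that bond at the transition state of the trifluoromethyl member, 1.68 Å, and the share of its change in bond order that C3-C8 has made at the transition state of the fluoro member, 35%, is smaller than that at the transition state of the trifluoromethyl member, 62%. Within each member, C3-C8 is further along than C4-C6 at the transition state of the trifluoromethyl member, and C3-C8 is further along than C4-C6 at the transition state of the fluoro member. As for the position along the path, the transition state of the trifluoromethyl member is central, and the transition state of the fluoro member is early. The product side comes next: the reaction energy in electronic energy between the separate, relaxed molecules of the two sides at ωB97M-V/def2-TZVP//B3LYP-D3(BJ)/def2-SVP in the gas phase for the fluoro member, -72.0 kcal/mol, is lower than that for the trifluoromethyl member, -41.8 kcal/mol.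

And the C3-C8 distance at the transition state, how does it go with the barrier?

In this pair the lower barrier in electronic energy above the separated molecules at ωB97M-V/def2-TZVP//B3LYP-D3(BJ)/def2-SVP in the gas phase goes with the longer C3-C8 distance at the transition state.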